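`C/[C:9](C1OCCO1)=[S+:7]\[O-:8].FC(F)(F)[C:5]#[CH:1]>>C[C@@:9]1(C2OCCO2)[S:7][O:8][CH:1]=[C:5]1C(F)(F)F`

`CC/[C:9](C)=[S+:7]/[O-:8].FC(F)(F)[C:5]#[CH:1]>>CC[C@:9]1(C)[S:7][O:8][CH:1]=[C:5]1C(F)(F)F`

One class holds both reactions shown: taken from left to right as drawn, either one is a 1,3-dipolar cycloaddition of a sulfine (a thiocarbonyl oxide) to an alkyne.

Same in both reactions: the alkyne, with C1 bearing its hydrogen and C5 its trifluoromethyl group, and the sulfine core, with C9 double-bonded to S7 and O8 on S7. S7 carries the formal plus charge and O8 the formal minus charge. Each left-hand side is two separate molecules, a sulfine and the alkyne; each right-hand side is one molecule, with a ring of five atoms running C9, S7, O8, C1, C5.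

For the two members alike, the right-hand side has two bonds that the left-hand side lacks: C9-C5 and O8-C1 form. Nothing is gone outright: C9-S7 drops to a single bond, and C5-C1, a triple bond on the left-hand side, stands as a double bond in the ring. The formal charges on S7 and O8 are gone.

The one group that changes is on C9, beside a methyl group: the 1,3-dioxolan-2-yl member has a 1,3-dioxolan-2-yl ring there, attached through the carbon between its two oxygens, and the ethyl member has an ethyl group, attached through its methylene carbon. On the left-hand side that group stands directly on the sulfine carbon C9, an atom of the C9-S7 double bond. On the right-hand side it stands directly on C9 as well, a ring atom carrying the new C9-C5 bond.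

Gas phase and electronic energy are common to the four reaction energies; the structures of reactants and products were optimised once, at B3LYP-D3(BJ)/def2-SVP, and both levels use them; reaction energies are ranked with their signs, the more negative being the lower, and not ranked at 1.0 kcal/mol or less apart; either member's reaction energy is a difference between the separate, relaxed molecules of the two sides: right-hand side less left-hand side.

The 1,3-dioxolan-2-yl member has a reaction energy of -65.0 kcal/mol at B3LYP/def2-SVP, the ethyl member one of -61.0 kcal/mol; the two differ by 4.0 kcal/mol, with the 1,3-dioxolan-2-yl member the lower.

Taken at B3LYP-D3(BJ)/def2-SVP, the reaction energy is -73.1 kcal/mol in the 1,3-dioxolan-2-yl member's case and -69.6 kcal/mol in the ethyl member's; the 1,3-dioxolan-2-yl member's reaction energy is the lower of the two, by 3.5 kcal/mol.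

The difference, the ethyl member's reaction energy less the 1,3-dioxolan-2-yl member's, is what a formal exchange would cost or give: the ethyl member's reaction forwards together with the 1,3-dioxolan-2-yl member's backwards.

Between B3LYP/def2-SVP and B3LYP-D3(BJ)/def2-SVP the shifts in reaction energy are -8.1 kcal/mol for the 1,3-dioxolan-2-yl member, -8.6 kcal/mol for the ethyl member; that takes the difference from +4.0 kcal/mol to +3.5 kcal/mol: a change of 0.5 kcal/mol.

For 566 pairs from 461 reactions of the class, signs aside, the median is 8.4 kcal/mol for a reaction energy's shift and 0.7 kcal/mol for a difference's change, and 1.3 kcal/mol bounds the change in eight pairs out of ten; a lower member is named at B3LYP/def2-SVP in 429 pairs; at B3LYP-D3(BJ)/def2-SVP that member stays lower in 390, gives way in 1, and the call is too close in 38; this pair was itself counted.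

For one more pair from the class, estimate the difference at B3LYP-D3(BJ)/def2-SVP by the one at B3LYP/def2-SVP; eight times out of ten the two lie within 1.3 kcal/mol; the ranking is kept in 390 of 429 ranked pairs; for a single reaction energy the median shift is 8.4 kcal/mol, two times the difference's 0.7 kcal/mol or more; the 1.3 kcal/mol reflects how the differences scatter, not how accurate either level is.

Carried over unchanged, this pair's difference would be off by 0.5 kcal/mol, within the 1.3 kcal/mol allowed; the ranking is the same both times: the 1,3-dioxolan-2-yl member lies lower at B3LYP/def2-SVP and at B3LYP-D3(BJ)/def2-SVP.

How often such an estimate holds was counted on some computed cases of the class; for further cases it may hold less often.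

A basis as small as def2-SVP describes oxidised sulfur poorly. On the same geometries the more reliable ωB97M-V/def2-TZVP gives reaction energies of -60.2 kcal/mol for the 1,3-dioxolan-2-yl member and -56.6 kcal/mol for the ethyl member.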